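`COC(OC)/[C:3](C)=[S+:6]/[O-:2].CC(=O)[C:8]#[CH:1]`

How far does the barrier of the step below differ from level to level when all the levels share one set of optimised structures?

The answer starts at the drawn structures. In the first reactant, C3 carries a methyl group and a dimethoxymethyl group and is double-bonded to S6, which has a formal positive charge; O2, attached to S6, has a formal negative charge. In the second reactant, C8 carries an acetyl group and is triple-bonded to C1, a terminal carbon with one hydrogen. The reaction as drawn is `COC(OC)/[C:3](C)=[S+:6]/[O-:2].CC(=O)[C:8]#[CH:1]>>COC(OC)[C@@:3]1(C)[S:6][O:2][CH:1]=[C:8]1C(C)=O`. The step drawn here, read from left to right, is a 1,3-dipolar cycloaddition of a sulfine (a thiocarbonyl oxide) to an alkyne. Two bonds form, C3-C8 and O2-C1, and the product holds a five-membered ring of C3, S6, O2, C1 and C8. C3-S6 drops to a single bond, and C8-C1 is a double bond in the product. At the saddle point the reacting atoms form a ring of five atoms.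

The saddle point and the minima on both sides were optimised at B3LYP-D3(BJ)/def2-SVP; B3LYP-D3(BJ)/def2-TZVP and ωB97X-D/def2-TZVP are single points on those geometries. What does each single-point level do to the barrier, and how high does the barrier stand at each level? For the energies that answer these questions, the level is B3LYP-D3(BJ)/def2-SVP in the gas phase and the energies are given in electronic energy, unless something else is named; a barrier is counted from the separated molecules.

Start with the level that shares its functional name with the level of the geometries: set against B3LYP-D3(BJ)/def2-SVP, B3LYP-D3(BJ)/def2-TZVP//B3LYP-D3(BJ)/def2-SVP raises the barrier, counted from the separated molecules, by 10.5 kcal/mol, both in electronic energy in the gas phase. The remaining level keeps the basis set of the previous one and has a different functional: set against B3LYP-D3(BJ)/def2-SVP, ωB97X-D/def2-TZVP//B3LYP-D3(BJ)/def2-SVP raises the barrier, counted from the separated molecules, by 15.7 kcal/mol, both in electronic energy in the gas phase. As for the height of the saddle point itself, on the geometries optimised at B3LYP-D3(BJ)/def2-SVP, the saddle point's and those of the minima on both sides, the barrier in electronic energy above the separated molecules in the gas phase comes to 4.2 kcal/mol at B3LYP-D3(BJ)/def2-SVP, 14.7 kcal/mol at B3LYP-D3(BJ)/def2-TZVP and 19.9 kcal/mol at ωB97X-D/def2-TZVP.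

What separates the two molecules from the ring product? The step as drawn has a reaction energy in electronic energy between the separate, relaxed molecules of the two sides at B3LYP-D3(BJ)/def2-SVP in the gas phase that comes to -71.7 kcal/mol. The same two sides show a reaction energy in electronic energy between the separate, relaxed molecules of the two sides at B3LYP-D3(BJ)/def2-TZVP//B3LYP-D3(BJ)/def2-SVP in the gas phase that comes to -51.6 kcal/mol. The remaining level gives them a reaction energy in electronic energy between the separate, relaxed molecules of the two sides at ωB97X-D/def2-TZVP//B3LYP-D3(BJ)/def2-SVP in the gas phase that comes to -55.7 kcal/mol.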